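What could the forecaster see? It had the structures and the bonds that change, and of the calculation it had not one number. The step is drawn as `[H]/N=[CH:1]\[NH:8][C:5](C)(OC)[CH2:2]C>>[H]/[N:8]=[C:5](/C)OC.[H]/N=[CH:1]/[CH2:2]C`. On the left, C5 carries a methyl group, a methoxy group, an ethyl group through its methylene carbon C2, and N8. N8 is joined to C1, which has a double bond to a second nitrogen. In the step C2-C1 forms, C2-C5 and C1-N8 break, and C5-N8 rises to a double bond. The reacting atoms C1, N8, C5 and C2 make up a ring of four atoms at the transition state.

What has to be guessed from this? The forecaster reasoned that the ethyl group would have to migrate across this small ring with retention. It thought the orbital overlap in so small a ring would be poor. It judged that no hydrogen would be available to soften the transfer. The forecaster expected the methoxy group to help only somewhat, by stabilising the developing double bond to nitrogen. It expected a barrier typical of a forbidden-looking four-centre rearrangement. The forecaster reasoned that both breaking bonds would have to stretch substantially before the new bond could form. It expected C2-C5 to be the longer of the pair, since carbon-carbon bonds would start longer. The forecaster concluded that the transition state would be central.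

Which convention do the energies need? The level is ωB97M-V/def2-TZVP//B3LYP-D3(BJ)/def2-SVP in the gas phase and the energies are given in electronic energy, unless something else is named; a barrier is counted from the minimum at the reactant end of the path. The balance of the step is the first thing to know, and the calculation gives a reaction energy of 5.8 kcal/mol in electronic energy between the minima at the two ends of the path at ωB97M-V/def2-TZVP//B3LYP-D3(BJ)/def2-SVP in the gas phase. How high is the climb? It comes out as a 92.1 kcal/mol barrier in electronic energy above the minimum at the reactant end of the path at ωB97M-V/def2-TZVP//B3LYP-D3(BJ)/def2-SVP in the gas phase. The blind forecast of 52.0 kcal/mol for the barrier in electronic energy above the minimum at the reactant end of the path at ωB97M-V/def2-TZVP//B3LYP-D3(BJ)/def2-SVP in the gas phase came out 40.1 kcal/mol too low.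

What happens to the carbon-carbon bond that breaks? The optimised structures set C2-C5 at 1.54 Å at the reactant end of the path against C2-C5 at 2.61 Å at the transition state. The forecast of 2.15 Å for C2-C5 came out 0.46 Å too short.

And the carbon-nitrogen bond that breaks? Here the computed path has C1-N8 at 1.37 Å at the reactant end of the path and C1-N8 at 1.52 Å at the transition state. The forecast of 2.00 Å for C1-N8 came out 0.48 Å too long.

What of the bond that forms? The path carries C2-C1 at 2.07 Å and C2-C1 at 1.50 Å at the product end of the path.

Beside the lengths stands a second measure, and charges are IAO charges and bond orders are Wiberg bond orders in the IAO basis, at B3LYP-D3(BJ)/def2-SVP. The saddle point has a C2-C1 bond order of 0.52 at the transition state and a C2-C5 bond order of 0.14. Around N8 stand a C1-N8 bond order of 0.85 and a C5-N8 bond order of 1.30. The carbon in transit is worth a look as well, and its charge goes from -0.25 e on C2 at the reactant end of the path to -0.41 e on C2 at the transition state.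

What do those orders amount to, bond by bond? C2-C1 has covered 50% of the way to its product bond order. C2-C5 has covered 85% of the way to its product bond order. C1-N8 has covered 29% of the way to its product bond order. And for the three at once? The three forming and breaking bonds have made 55% of their change in bond order on average.

Where does the saddle point stand between the two ends of the path? The blind forecast that the transition state would be central holds: this is a central transition state.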